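The exam question: what does the path of `c1cc([SiH2:8][CH2:2][C:6]#[N:7])co1>>c1cc([SiH2:8][N:7]=[C:6]=[CH2:2])co1` look like from one end to the other, and how high is its barrier?

Si8 carries the furan ring, two hydrogens and the methylene carbon C2. C2 carries two hydrogens and the cyano group, whose carbon is C6 and whose nitrogen is N7. The furan ring stays on Si8 on both sides of the arrow, and none of its ring bonds changes. On the right, `[CH2:2]=[C:6]=[N:7][SiH2:8]c1ccoc1` has Si8 on N7, and C2 is a methylene end doubly bonded to C6. So Si8-C2 breaks and Si8-N7 forms, while C2-C6 rises to a double bond and C6-N7 drops to a double bond. As drawn, from left to right, this step is a 1,3 shift of silicon from carbon to nitrogen in alpha-silyl nitriles.

The forecaster pictured Si8 bridging C2 and N7 at the transition state. The forecaster reasoned that silicon would readily expand its coordination to reach that arrangement. The forecaster argued that the nitrile would have to bend there, and that this bending would set the barrier. The two bonds to silicon were expected to change together, with neither leading. The forecaster thought that the affinity of silicon for nitrogen would keep the two ends of the path close in energy, so the transition state should be central. The forecaster reasoned that the cyano group would help with the negative charge left on C2, so the shift should pass through a single saddle and no ion pair.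

The path can now be followed. Energies are given in electronic energy at B3LYP-D3(BJ)/def2-SVP in the gas phase and a barrier is counted from the minimum at the reactant end of the path, unless something else is named. The bond orders are of Wiberg's kind, in the IAO basis.

Does the path run in one stage or in several? The blind forecast that the path would run in one stage holds: the path runs in one stage.

Take Si8 with its two partners, N7 and C2: 1% into the stretch of the path in which the bonds change, the electronic energy at B3LYP-D3(BJ)/def2-SVP in the gas phase stands at 24.6 kcal/mol above the minimum at the reactant end of the path; Si8-N7 is 2.82 Å long (bond order 0.03), Si8-C2 is 1.96 Å long (0.75).

Where does the transition state lie? The transition state lies at 33% of the stretch of the path in which the bonds change. The blind forecast that the transition state would be central holds: the two forming and breaking bonds have made 47% of their change in bond order at the transition state, on average: by that measure (under 40% early, over 60% late) it is central; where it lies on the way, in per cent of the stretch, is another measure.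

How high is the barrier? The calculation gives a barrier of 51.8 kcal/mol at ωB97M-V/def2-TZVP//B3LYP-D3(BJ)/def2-SVP in the gas phase, in electronic energy, above the minimum at the reactant end of the path. Beside it stands a barrier of 54.5 kcal/mol at B3LYP-D3(BJ)/def2-SVP in the gas phase, in electronic energy, above the minimum at the reactant end of the path. The blind forecast of 34.0 kcal/mol for the barrier in electronic energy above the minimum at the reactant end of the path at B3LYP-D3(BJ)/def2-SVP in the gas phase lies 20.5 kcal/mol under the calculated value.

Do the two bonds change together or one after the other? The blind forecast that the two bonds would change together along the path is left without a verdict here.

Beyond the transition state, look again at Si8 with N7 and C2: 49% into the stretch of the path in which the bonds change, the electronic energy at B3LYP-D3(BJ)/def2-SVP in the gas phase stands at 44.0 kcal/mol above the minimum at the reactant end of the path; Si8-N7 is 2.01 Å long (bond order 0.51), Si8-C2 is 2.61 Å long (0.09).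

The point at 49% of that stretch is not the path's end: its energy stands 36.1 kcal/mol above the minimum at the product end of the path. For the whole step the calculation finds a reaction energy of 7.9 kcal/mol at B3LYP-D3(BJ)/def2-SVP in the gas phase, in electronic energy, between the minima at the two ends of the path. At this level, the two ends lie further apart in energy than the forecaster expected.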